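In the step `CC(C)(C(F)(F)F)[C:4]#[CH:6].C[B:9](Cl)[Cl:3]>>CC(C)(C(F)(F)F)/[C:4](=[CH:6]/[Cl:3])[B:9](C)Cl`, which new bond gets going first, the one from boron to C4 or the one from chlorine to C6?

The step drawn here, read from left to right, is a haloboration of an alkyne, boron and the halogen adding to one side over four centres. Partner A is `[CH:6]#[C:4]C(C)(C)C(F)(F)F`, which bears C4 and C6, and partner B is `C[B:9](Cl)[Cl:3]`, which bears Cl3 and B9.

In partner A, C4 and C6 are joined by the triple bond. C6 is the terminal carbon and carries a hydrogen, and C4 carries a carbon substituent bearing two methyl groups and a trifluoromethyl group. The boron of partner B, B9, carries a methyl group and two chlorine atoms, one of them Cl3. Two bonds form, C4-B9 and C6-Cl3, and B9-Cl3 breaks in the same step. C4-C6 drops to a double bond. The second chlorine stays on boron. Cl3 therefore travels from B9 to C6 across the alkyne. Does it let go of boron while it reaches for carbon, or do the two events come apart?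

The saddle point of this path has a single imaginary frequency of 204i cm-1. The optimised structure shows 1.76 Å for C4-B9 and 2.48 Å for C6-Cl3 and 1.94 Å for B9-Cl3 at the transition state. The ends of the path supply the reference, with C4-B9 at 1.57 Å and C6-Cl3 at 1.76 Å at the product end of the path, and B9-Cl3 at 1.76 Å at the reactant end of the path.

How far has each bond come at this point? Here, by bond order is meant the Wiberg bond order in the IAO basis, by charge the IAO charge, at B3LYP-D3(BJ)/def2-SVP. C4-B9 stands at 61% of its change in bond order at the transition state, while C6-Cl3 stands at 19% of its change in bond order. B9-Cl3 stands at 35% of its change in bond order. The three forming and breaking bonds have made 38% of their change in bond order on average, and the transition state is early. As for the sequence, along the path C4-B9 changes before C6-Cl3, and along the path C6-Cl3 and B9-Cl3 change together. The path runs in one stage.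

Which partner gives electrons to the other? Partner A has given up 0.30 e of charge at the transition state, and partner B has taken up 0.30 e of charge at the transition state. The orbitals of the two molecules point the same way: the gap from the HOMO of partner B to the LUMO of partner A at B3LYP-D3(BJ)/def2-SVP, 9.1 eV, is larger than the gap from the HOMO of partner A to the LUMO of partner B at B3LYP-D3(BJ)/def2-SVP, 6.6 eV. On the terminal carbon, the charge goes from C6 with a charge of -0.22 e at the reactant end of the path to C6 with a charge of 0.02 e at the transition state.

What does it cost to bend each partner into shape, and what comes back once they touch? Energies are given in electronic energy at B3LYP-D3(BJ)/def2-TZVP//B3LYP-D3(BJ)/def2-SVP in the gas phase and a barrier is counted from the complex of the two partners, unless something else is named. For the bending, the electronic distortion energy of partner B at B3LYP-D3(BJ)/def2-SVP in the gas phase, 27.5 kcal/mol, is larger than that of partner A, 16.2 kcal/mol. Against this stands an electronic interaction energy of -29.1 kcal/mol between the two distorted partners at the transition state at B3LYP-D3(BJ)/def2-SVP in the gas phase.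

How high, then, is the pass? The calculation gives a barrier of 23.8 kcal/mol in electronic energy above the complex of the two partners at B3LYP-D3(BJ)/def2-TZVP//B3LYP-D3(BJ)/def2-SVP in the gas phase.

And where does the step end? Beyond the saddle point lies a reaction energy that comes to -7.3 kcal/mol in electronic energy between the minima at the two ends of the path at B3LYP-D3(BJ)/def2-TZVP//B3LYP-D3(BJ)/def2-SVP in the gas phase.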